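`CC1(C(F)(F)F)CC[C:8](=[O+:4][O-:6])[CH2:5]C1`

Which groups sit on C8 and C5 in `CC1(C(F)(F)F)CC[C:8](=[O+:4][O-:6])[CH2:5]C1>>C[C@@]1(C(F)(F)F)CC[C:8]([O:4][OH:6])=[CH:5]C1`? C8 is a carbon of a six-membered carbocycle and is double-bonded to O4, which bears a formal plus charge. O4 in turn holds O6, the end oxygen, with a formal minus charge. C5 is a ring methylene group next to C8 and holds H5 among its two hydrogens. C8's other ring neighbour is a methylene group as well. The ring carbon opposite C8 carries a methyl group and a trifluoromethyl group.

The step drawn here, read from left to right, is a 1,4-shift of a hydrogen from the syn alkyl group of a carbonyl oxide to its end oxygen.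

Which bonds change, and between which atoms? H5 passes from C5 to O6: the bond H5-C5 breaks and the new bond H5-O6 forms. C5-C8 rises to a double bond, and C8-O4 drops to a single bond.

What is new in the product? The ring is now a cyclohexene, and neither oxygen bears a formal charge. C8 bears a hydroperoxide group, with the former H5 on O6, and C5 keeps one hydrogen.

Gas phase, electronic energies, barriers from the reactant at its lowest located minimum; the geometries come from B3LYP-D3(BJ)/def2-SVP.

This step's barrier reads 15.3 kcal/mol at M06-2X/def2-TZVP and 14.4 kcal/mol at ωB97M-V/def2-TZVP, a move by -0.9 kcal/mol.

Computed alike, 63 steps of its class show a median move of -1.0 kcal/mol; the middle eight tenths reach from -1.2 kcal/mol to -0.7 kcal/mol: this step lies inside that span.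

Take what M06-2X/def2-TZVP gives for the barrier of a next step computed alike, add the class's median, and the result estimates the ωB97M-V/def2-TZVP barrier within an allowance of 0.3 kcal/mol: it held in eight of ten or more of these steps.

Taken as it is, this step's barrier at M06-2X/def2-TZVP misses the one at ωB97M-V/def2-TZVP by 0.9 kcal/mol; the sum with the median, 14.3 kcal/mol, is 0.1 kcal/mol off, within the allowance.

The 63 steps counted do not include this step.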